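Start with the reaction as drawn, and keep your eye on the labelled atoms: `[CH:1]#[N+:6][NH-:8].Cc1cccc(/[CH:2]=[N:7]/C)c1>>Cc1cccc([C@@H:2]2[NH:8][N:6]=[CH:1][N:7]2C)c1`. As drawn, from left to right, this step is a 1,3-dipolar cycloaddition of a nitrile imine to an imine. What sits on the reacting atoms? In the nitrile imine, C1 carries one hydrogen and is triple-bonded to N6, which bears the formal positive charge. N8, bonded to N6, carries one hydrogen and the formal negative charge. In the imine, C2 carries one hydrogen and a phenyl ring with a methyl group meta to C2. N7, double-bonded to C2, carries a methyl group. Which bonds must change? Two bonds form: C1-N7 and N8-C2. N7-C2 drops to a single bond. C1-N6, triple in the nitrile imine, is double in the product. And what do you have at the end? The product is a neutral five-membered ring of C2, N8, N6, C1 and N7, and the formal charges on N6 and N8 are gone. C2 is a stereocentre in the product, drawn in one configuration. The barriers told here are electronic energies, all at B3LYP-D3(BJ)/def2-SVP; every barrier is taken from the separated molecules; the structures are the gas-phase ones throughout, and a solvent model is laid on them in single-point calculations. In a conductor-like polarizable continuum model of acetonitrile this step's barrier is 6.3 kcal/mol; in the SMD (solvation model based on density) continuum model of acetonitrile it is 4.9 kcal/mol; the shift with the change of model is -1.4 kcal/mol. In the class as counted, 38 steps, the median of the shifts is -0.9 kcal/mol, and -1.5 kcal/mol to -0.3 kcal/mol is the span of eight in ten; this step, itself counted, lies within that span. With a further step of the class in view, take 0.9 kcal/mol off the value in the conductor-like model of acetonitrile, and the result estimates that step's barrier in the SMD model of acetonitrile, plus or minus 0.6 kcal/mol, the span's greatest distance from the median; the margin speaks of the shift alone and leaves open whether either model is right; at 0.6 kcal/mol the margin is over half of the median's 0.9 kcal/mol: the rule says which way the barrier shifts rather than how far. On the present step 6.3 kcal/mol less 0.9 kcal/mol comes out at 5.4 kcal/mol, while the SMD model of acetonitrile gives 4.9 kcal/mol, and that leaves 0.5 kcal/mol, inside the margin; had nothing been taken off, 1.4 kcal/mol would lie between the two.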